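`c1coc(/[CH:1]=[CH:2]/[CH:5]=[CH:8]\[CH:3]=[CH2:9])c1`

How far along its path does the saddle point of this step lie, and where does that place it among the steps of its class?

A furan ring sits on C1, one terminal carbon of the chain in `c1coc(/[CH:1]=[CH:2]/[CH:5]=[CH:8]\[CH:3]=[CH2:9])c1>>c1coc([C@H:1]2[CH2:9][CH:3]=[CH:8][CH:5]=[CH:2]2)c1`, and is joined to it through the ring carbon next to the oxygen. The other terminal carbon, C9, is a methylene end that bears two hydrogens and no further group. C1 bears one hydrogen beside the furan ring, and C2, the carbon next to C1, bears one hydrogen and no substituent. The inner carbons C5, C8 and C3 likewise bear one hydrogen each, so the furan ring is the one substituent on the whole chain. The reactant `[CH2:9]=[CH:3]/[CH:8]=[CH:5]\[CH:2]=[CH:1]\c1ccco1` is an open triene: C1 is double-bonded to C2, C5 to C8, and C3 to C9, with the single bonds C5-C2 and C3-C8 between them. As drawn, the double bond between C5 and C8 is cis, with C2 and C3 on the same side, and the double bond between C1 and C2 is trans, with the furan ring and C5 on opposite sides.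

The step drawn here, read from left to right, is a 6 pi electrocyclic ring closure.

Along the chain, C9-C1 forms and joins the two ends. No bond breaks. C2-C1 drops to a single bond, C8-C5 drops to a single bond, and C9-C3 drops to a single bond. C5-C2 rises to a double bond and C3-C8 rises to a double bond. The product `[CH:8]1=[CH:3][CH2:9][C@H:1](c2ccco2)[CH:2]=[CH:5]1` is a cyclohexadiene, a six-membered carbon ring with two double bonds, and the furan ring stands on it as a substituent. Around the new ring the atoms run C1, C9, C3, C8, C5, C2 and back to C1. C1 is now a saturated ring carbon that bears the furan ring, one hydrogen, C2 and C9, and it is drawn as a stereocentre. C9 is a ring methylene between C1 and C3. C2 is the alkene carbon next to C1. The furan ring keeps all of its bonds as drawn.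

Energies are electronic, at B3LYP-D3(BJ)/def2-SVP in the gas phase, counted from the minimum at the reactant end of the path; how far a bond has come means the share made of its change in Wiberg bond order between the path's two ends. 20.6 kcal/mol up to the saddle point, -16.7 kcal/mol from end to end of the path. The saddle point has C9-C1 at 2.26 Å (bond order 0.41). The forming bond has come 40% of its way at the saddle point; the 174 steps of its class computed alike show a median of 40%, eight of ten between 37% and 41%: this step lies at that median. Of these steps the half with a reaction energy of -22.7 kcal/mol or under has its saddle points at a median of 41%, the other half at 39%: 2 points apart, the more downhill half the further along, but step by step the tie is weak (a correlation of -0.45 between reaction energy and progress; short of -0.50): in this class the two halves do not part clearly; this step is of the less downhill half. Its class beside two others computed alike, in the order of their median reaction energies; each gives that median and the median of how far the bonds have come at the saddle points: a 1,3-dipolar cycloaddition of a diazo compound to an alkyne, 233 steps: -44.0 kcal/mol, 27%; this step's class, 174 steps: -22.7 kcal/mol, 40%; a loss of carbon dioxide from a 1,3,4-oxathiazol-2-one to a nitrile sulfide, 44 steps: +8.6 kcal/mol, 62%. On a next step of this step's class allow for 3 points to either side of the class's median: eight of ten or more of its steps lie within that.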